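`COC(=O)[CH:7]=[N+:3]=[N-:5].C/[N:4]=[CH:6]/CCC#N`

Start with five atoms, the ring that the reacting atoms form at the saddle point: C7, N3, N5, N4 and C6. Which molecules bring them? Here is the step as drawn: `COC(=O)[CH:7]=[N+:3]=[N-:5].C/[N:4]=[CH:6]/CCC#N>>COC(=O)[C@@H:7]1[N:3]=[N:5][N:4](C)[C@H:6]1CCC#N`. The step drawn here, read from left to right, is a 1,3-dipolar cycloaddition of a diazo compound to an imine.

Take the left-hand molecule, `COC(=O)[CH:7]=[N+:3]=[N-:5]`. What does it bring? A chain of three atoms: C7, N3 and N5. C7 is doubly bonded to N3, and N3 is doubly bonded to N5. As drawn, N3 carries the formal positive charge and N5 the formal negative charge. C7 bears one hydrogen and the methyl ester group, attached through its carbonyl carbon.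

Now the partner, `C/[N:4]=[CH:6]/CCC#N`. Here you see two atoms, N4 and C6, joined by a double bond. N4 bears a methyl group. C6 bears one hydrogen and a chain of two methylene groups that ends in a cyano group. The cyano group and the ester group stand outside the five atoms you started with, and neither has a bond that changes.

Which bonds change, then? Two bonds form: C7-C6 and N5-N4. Notice which ends meet: the diazo carbon bonds to the imine carbon, and the terminal nitrogen N5 bonds to the imine nitrogen N4. C7-N3 drops to a single bond. C6-N4 drops to a single bond. Between N3 and N5 the drawing has a double bond on both sides of the arrow.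

What is new in the product, `COC(=O)[C@@H:7]1[N:3]=[N:5][N:4](C)[C@H:6]1CCC#N`? A ring of five atoms closes, and both formal charges are gone. N4 now has three single bonds, one of them to its methyl group, and C7 and C6 are both drawn as stereocentres.

In this class two molecules meet at the saddle point; level, geometries and harmonic frequencies: B3LYP-D3(BJ)/def2-SVP, gas phase; both barriers count from the separated molecules. Added here is the change in zero-point energy, the energy that a molecule's vibrations keep even at absolute zero. 17.8 kcal/mol in electronic energy, 19.3 kcal/mol with zero-point energy: a correction of +1.5 kcal/mol. Four in five of 54 counted reactions of the class show a correction from +1.2 kcal/mol to +2.1 kcal/mol, median +1.7 kcal/mol. For a further reaction of the class: its electronic barrier plus 1.7 kcal/mol, margin 0.5 kcal/mol: enough in at least four of five counted reactions. For this reaction the sum is 19.5 kcal/mol, the computed barrier 19.3 kcal/mol: a gap of 0.2 kcal/mol, inside the margin.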